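As drawn, the reactant `Clc1cccc(/[CH:5]=[CH:2]\[CH2:4][O:9][CH:8]=[CH2:7])c1` is an allyl vinyl ether. C5 carries the meta-chlorophenyl ring and is doubly bonded to C2 in a cis arrangement. C2 is joined to the methylene carbon C4, C4 to the ether oxygen O9, and O9 to the vinyl group made of C8 and the terminal methylene C7. In the product `Clc1cccc([C@@H:5]([CH2:7][CH:8]=[O:9])[CH:2]=[CH2:4])c1` the aryl-bearing C5 has become a saturated stereocentre. To get there, C7-C5 forms and O9-C4 breaks. C8-O9 rises to a double bond and C4-C2 rises to a double bond. C7-C8 drops to a single bond and C2-C5 drops to a single bond. The reacting atoms make up a ring of six at the transition state, and the calculation finds it in a chair shape.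

What would one expect from these structures alone? The forecaster reasoned that the cis alkene would force the aryl group into a pseudo-axial place in the chair, which should push the barrier above that of an unsubstituted allyl vinyl ether. It reasoned that the aryl group on C5 would stabilise developing radical or cationic character there, which should bring the barrier down again. The chlorine was expected to count for little. For the reaction energy, the forecaster argued that the new carbonyl group should be much stronger than the enol ether double bond it replaces, so that energy should be released. It expected the lost conjugation between alkene and ring to take away part of that release.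

A statement of convention comes before any energy: what follows is electronic energy at ωB97M-V/def2-TZVP on geometries from B3LYP-D3(BJ)/def2-SVP in the gas phase wherever nothing else is named, with each barrier counted from the reactant at its lowest located minimum. For the height of the saddle point, the blind forecast of 27.0 kcal/mol for the barrier in electronic energy above the reactant at its lowest located minimum at ωB97M-V/def2-TZVP//B3LYP-D3(BJ)/def2-SVP in the gas phase was 9.0 kcal/mol too low. On the energy balance of the two sides, the blind forecast of -15.0 kcal/mol for the reaction energy in electronic energy between the separate, relaxed molecules of the two sides at ωB97M-V/def2-TZVP//B3LYP-D3(BJ)/def2-SVP in the gas phase was 0.8 kcal/mol too high, which counts as a hit.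

The same saddle point can also be counted from another starting point. From the end of the path itself the calculation gives a barrier in electronic energy above the minimum at the reactant end of the path at ωB97M-V/def2-TZVP//B3LYP-D3(BJ)/def2-SVP in the gas phase that comes to 33.9 kcal/mol.

The remaining variable is the level of theory applied to unchanged geometries: with the saddle point and the minima on both sides kept as optimised at B3LYP-D3(BJ)/def2-SVP, the barrier in electronic energy above the reactant at its lowest located minimum in the gas phase comes to 30.6 kcal/mol at B3LYP-D3(BJ)/def2-SVP, 28.8 kcal/mol at B3LYP-D3(BJ)/6-31G(d), 37.0 kcal/mol at M06-2X/6-31G(d), 35.3 kcal/mol at ωB97X-D/6-311+G(d,p) and 36.0 kcal/mol at ωB97M-V/def2-TZVP. Each can be set against the level of the geometry. Going from B3LYP-D3(BJ)/def2-SVP to B3LYP-D3(BJ)/6-31G(d)//B3LYP-D3(BJ)/def2-SVP, in electronic energy in the gas phase, lowers the barrier, counted from the reactant at its lowest located minimum, by 1.9 kcal/mol. Going from B3LYP-D3(BJ)/def2-SVP to M06-2X/6-31G(d)//B3LYP-D3(BJ)/def2-SVP, in electronic energy in the gas phase, raises the barrier, counted from the reactant at its lowest located minimum, by 6.4 kcal/mol. Finally, going from B3LYP-D3(BJ)/def2-SVP to ωB97X-D/6-311+G(d,p)//B3LYP-D3(BJ)/def2-SVP, in electronic energy in the gas phase, raises the barrier, counted from the reactant at its lowest located minimum, by 4.7 kcal/mol.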